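`C=[C:2](O)[O:9][CH:6]=[CH2:7]`

The ring of atoms in which the bonds change has four members at the saddle point, C2, O9, C6 and C7, in the reaction `C=[C:2](O)[O:9][CH:6]=[CH2:7]>>C=[C:2](O)[CH2:7][CH:6]=[O:9]`. This step is classed by the bonds that change in it: a carbon-carbon bond forms, a carbon-oxygen bond breaks, a carbon-oxygen single bond becomes a double bond and a carbon-carbon double bond becomes a single bond; the other members are steps that start from one molecule, taken from a public data set and computed anew, that share this pattern. The class takes in which changing bonds share an atom and leaves out all else in a structure; in size the members go up to 10 non-hydrogen atoms.

The reactant is an open-chain ether in which O9 links C2 and C6, and each of these two carbons carries a carbon-carbon double bond. Beside O9, C2 bears a hydroxyl group and a double bond to an unlabelled methylene carbon, and it has no hydrogen. C6 bears one hydrogen and its double bond to C7. C7 is a methylene end with two hydrogens, and C6 is its sole carbon neighbour. The four reacting atoms form the chain C2, O9, C6, C7, whose ends C2 and C7 are unbonded in the reactant. No atom of the molecule carries a formal charge. In the step C2-O9 breaks and C2-C7 forms, while C6-O9 rises to a double bond and C6-C7 drops to a single bond. The product is again an open chain, with an aldehyde at one end and an enol at the other. C2 now bears C7 in place of O9, C7 is a methylene group between C2 and C6, and C6 bears its hydrogen and the carbonyl oxygen O9.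

B3LYP-D3(BJ)/def2-SVP for energies, geometries and harmonic frequencies alike, an ideal gas at 298.15 K and 1 atm; in this class one molecule passes through the saddle point, and barriers count from the minimum at the reactant end of the path. To reach a free energy of activation the electronic barrier is corrected for zero-point energy, for thermal enthalpy and, through minus the temperature times its change, for entropy. -1.9 kcal/mol: that is the correction of this step, whose barrier is 72.0 kcal/mol in electronic energy and 70.1 kcal/mol in free energy. The class is counted over 79 steps: their median correction is -1.8 kcal/mol, and four in five of them fall between -3.5 kcal/mol and -0.3 kcal/mol; the step told here lies inside that range. An estimate for a further step of the class: its electronic barrier with 1.8 kcal/mol taken off, give or take 1.7 kcal/mol; at least four counted steps in five bear that out. Applied here the rule yields 70.2 kcal/mol, the calculation 70.1 kcal/mol; that leaves 0.1 kcal/mol, which is inside the margin.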